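`CC[C@@H](C)[c:2]1[n:8][s:1][c:9](=O)[o:4]1`

Notes to self on a ring that sheds carbon dioxide. Start with what hangs on what. The reactant is a ring of five atoms, running C2, N8, S1, C9, O4 and back to C2. C2 carries the sec-butyl group, joined through its branching carbon, which also bears a methyl group, an ethyl group and a hydrogen. That branching carbon is the stereocentre, and it is drawn the same way on both sides. C9 carries the carbonyl oxygen outside the ring. So C2 has nitrogen and oxygen as ring neighbours, while C9 has sulfur and oxygen. Nitrogen and sulfur are bonded to each other, and the whole ring is neutral as drawn.

The reaction as drawn is `CC[C@@H](C)[c:2]1[n:8][s:1][c:9](=O)[o:4]1>>CC[C@@H](C)[C:2]#[N+:8][S-:1].O=[C:9]=[O:4]`.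

Now read across the arrow. The right side has two molecules. One is carbon dioxide, made of C9, O4 and the carbonyl oxygen. The other is a nitrile sulfide holding C2, N8 and S1, with the sec-butyl group still on C2. Two ring bonds must break to get there: C2-O4 and S1-C9. These two bonds are separated by C9-O4, so the ring splits into a piece of two ring atoms and a piece of three. Nothing new is joined anywhere in this step. C9-O4 rises to a double bond. C2-N8 is a triple bond on the right. The nitrogen-sulfur link survives, and the drawing of the open fragment puts a formal plus on N8 and a formal minus on S1. Carbon dioxide carries no formal charges. The step has one saddle point between these two ends. How high is it?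

Each number in a solvent rests on single points at the gas-phase geometries, in electronic energy at B3LYP-D3(BJ)/def2-SVP, and is set against the gas phase; the barrier is counted from the minimum at the reactant end of the path; up to 0.5 kcal/mol counts as about the same. The calculation finds a barrier of 32.0 kcal/mol in the gas phase. Acetonitrile lowers the barrier by 2.2 kcal/mol in the conductor-like model and lowers it by 2.5 kcal/mol in SMD. Toluene lowers the barrier by 1.2 kcal/mol in the conductor-like model and lowers it by 1.3 kcal/mol in SMD. Of the two solvents in the conductor-like model, acetonitrile gives the lower barrier, by 1.0 kcal/mol. Charges are IAO charges. The labelled atoms are, as drawn, the ring atoms S1, C2, O4, N8 and C9; at them C2-O4 and S1-C9 break, while C2-N8 and C9-O4 rise in bond order. The labelled atoms bear 0.19 e less charge, whatever its sign, at the transition state than at the reactant end of the path. Take the 7,221 steps computed alike whose labelled atoms bear over 0.10 e less charge, signs aside, at the transition state: in every 100 of them acetonitrile in the conductor-like model lowers the barrier in 31, leaves it about the same in 37 and raises it in 32; this step is among the 31 with the lower barrier; in SMD acetonitrile lowers this step's barrier.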